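Which bonds have to go? Take the reaction as drawn, `C[C:7]1=[CH:1][CH:10]=[C:9](C=O)[CH2:8][S:6](=O)(=O)[CH2:5]1>>C[C:7](/[CH:1]=[CH:10]\[C:9](C=O)=[CH2:8])=[CH2:5].O=[S:6]=O`, and you find two: C8-S6 and C5-S6 break, and no new bond is drawn between two atoms that were apart. As drawn, from left to right, this step is a cheletropic loss of sulfur dioxide from a 2,7-dihydrothiepine 1,1-dioxide to a hexa-1,3,5-triene whose middle double bond is cis along the chain. The ring of `C[C:7]1=[CH:1][CH:10]=[C:9](C=O)[CH2:8][S:6](=O)(=O)[CH2:5]1` has seven atoms, with S6 bonded to C8 and to C5. S6 leaves with its two oxygens as `O=S=O`, and the carbon chain that remains is `[CH2:5]=[C:7](C)/[CH:1]=[CH:10]\[C:9](=[CH2:8])C=O`. Follow the chain and you see the double bonds shift: C8-C9, C10-C1 and C7-C5 each rise to a double bond, while C9-C10 and C1-C7 each drop to a single bond.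

So how high is the barrier? And what do you mean by "the barrier", when one saddle point can be quoted as several numbers? Begin with the convention: the level is ωB97M-V/def2-TZVP//B3LYP-D3(BJ)/def2-SVP in the gas phase and the energies are given in electronic energy, unless something else is named; a barrier is counted from the reactant at its lowest located minimum. The calculation gives a barrier of 38.1 kcal/mol at ωB97M-V/def2-TZVP//B3LYP-D3(BJ)/def2-SVP in the gas phase, in electronic energy, above the reactant at its lowest located minimum.

Now walk through the kinds of energy. Zero-point energy comes next, and the saddle point stands at a barrier of 35.5 kcal/mol at ωB97M-V/def2-TZVP//B3LYP-D3(BJ)/def2-SVP in the gas phase, in electronic energy with zero-point energy, above the reactant at its lowest located minimum. Then enthalpy: you have a barrier of 36.0 kcal/mol at ωB97M-V/def2-TZVP//B3LYP-D3(BJ)/def2-SVP in the gas phase, in enthalpy, above the reactant at its lowest located minimum.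

What is a free energy of activation? It is the quantity that enters the rate constant of transition state theory, the height of the saddle point once heat and the motions of the atoms are counted in. Here you have a barrier of 34.7 kcal/mol at ωB97M-V/def2-TZVP//B3LYP-D3(BJ)/def2-SVP in the gas phase, in free energy (harmonic, 1 atm), above the reactant at its lowest located minimum. For the correction on its own, going from electronic energy to free energy (harmonic, 1 atm) at B3LYP-D3(BJ)/def2-SVP in the gas phase lowers the barrier, counted from the reactant at its lowest located minimum, by 3.4 kcal/mol. What about the treatment of the low modes? Here the figure is a barrier of 34.7 kcal/mol at ωB97M-V/def2-TZVP//B3LYP-D3(BJ)/def2-SVP in the gas phase, in free energy (low modes after Grimme, 1 atm), above the reactant at its lowest located minimum. And the standard state? Changing it brings you to a barrier of 34.7 kcal/mol at ωB97M-V/def2-TZVP//B3LYP-D3(BJ)/def2-SVP in the gas phase, in free energy (harmonic, 1 M), above the reactant at its lowest located minimum. Change both and you arrive at a barrier of 34.7 kcal/mol at ωB97M-V/def2-TZVP//B3LYP-D3(BJ)/def2-SVP in the gas phase, in free energy (low modes after Grimme, 1 M), above the reactant at its lowest located minimum.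

From where do you count? Up to now, from the reactant at its lowest located minimum. The path has a minimum of its own at its reactant end, and from that zero the saddle point stands at a barrier of 36.3 kcal/mol at ωB97M-V/def2-TZVP//B3LYP-D3(BJ)/def2-SVP in the gas phase, in electronic energy, above the minimum at the reactant end of the path.

Where does the step lead? The step has a reaction energy of 21.1 kcal/mol at ωB97M-V/def2-TZVP//B3LYP-D3(BJ)/def2-SVP in the gas phase, in electronic energy, between the minima at the two ends of the path. The same step has a reaction energy of 11.9 kcal/mol at B3LYP-D3(BJ)/def2-SVP in the gas phase, in electronic energy, between the minima at the two ends of the path.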